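`CCC(=O)[C:1]1=[CH:8][O:3][C:7]1(C)C>>CCC(=O)[C:1]([CH:8]=[O:3])=[C:7](C)C`

`C[C:7]1(C)[O:3][CH:8]=[C:1]1c1cccc([N+](=O)[O-])c1>>C[C:7](C)=[C:1](c1cccc([N+](=O)[O-])c1)[CH:8]=[O:3]`

Each of the two reactions drawn here, read from left to right, is a four-electron ring opening of a 2H-oxete.

Same in both: the ring. C1, C8, O3 and C7 make up a four-membered oxete ring, with C1 and C8 joined by the ring double bond, O3 sitting between C8 and C7, and C7 bonded back to C1. C7 is a saturated carbon carrying two methyl groups, and C8 carries one hydrogen. The labels mean the same atoms in the propanoyl member and the 3-nitrophenyl member, and one account of the bonds does for both. One bond breaks as drawn: O3-C7. No bond forms between atoms that were unconnected in the reactant. O3-C8 rises to a double bond, C1-C7 rises to a double bond, and C8-C1 drops to a single bond.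

The one thing changed is the group on C1. In the propanoyl member it is an acyl group, attached to C1 through its carbonyl carbon, with an ethyl group on the other side of that carbonyl. In the 3-nitrophenyl member it is a benzene ring attached to C1 through one ring carbon, with the nitro group meta to that attachment. In both members the group stands directly on a reacting atom: C1 is one end of C1-C7 and one end of C8-C1.

Both products are open-chain aldehydes. C8 and O3 make up the aldehyde group on C1, and C7 with its two methyl groups is joined to C1 by a double bond. C1 keeps its group, propanoyl in one product and 3-nitrophenyl in the other.

A barrier means, for both members, the height above the reactant at its lowest located minimum; both kinds of energy are computed on one set of geometries, optimised at B3LYP-D3(BJ)/def2-SVP, with the harmonic frequencies from there; gaps of 1.0 kcal/mol or less are left uncalled; all barriers here come from one level, B3LYP-D3(BJ)/def2-SVP, in the gas phase; a zero-point-corrected energy holds the electronic energy and the zero-point energy of the harmonic vibrations.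

The barriers in electronic energy are 19.7 kcal/mol for the propanoyl member and 24.0 kcal/mol for the 3-nitrophenyl member; between the two lies a gap of 4.3 kcal/mol, the propanoyl member being the lower.

In the zero-point-corrected energy, the propanoyl member has a barrier of 17.9 kcal/mol and the 3-nitrophenyl member one of 22.2 kcal/mol; the propanoyl member's is the lower by 4.3 kcal/mol.

Going from electronic energy to the zero-point-corrected energy, the barrier of the propanoyl member moves by -1.8 kcal/mol, that of the 3-nitrophenyl member by -1.8 kcal/mol; the gap, the 3-nitrophenyl member's barrier less the propanoyl member's, stays at +4.3 kcal/mol: unchanged to the tenth.

Over 368 counted pairs, made of 264 reactions of this class, 1.8 kcal/mol is the median size of a barrier's move and 0.1 kcal/mol that of a gap's; eight of ten gaps move by 0.3 kcal/mol or less; of the 296 pairs whose gap is called in electronic energy, the order in the zero-point-corrected energy is the same in 291, the reverse in none and too close to call in 5; this pair is among those counted.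

If a further pair of this class is in question, what the gap is in electronic energy serves as the estimate in the zero-point-corrected energy, and eight of ten stay within 0.3 kcal/mol of that; the barriers themselves move at least twice as far: 1.8 kcal/mol in the median against 0.1 kcal/mol; these numbers leave aside how near the harmonic treatment comes to the truth.

Here the gap moves by 0.0 kcal/mol, which is within the allowance of 0.3 kcal/mol; the order of the two holds, with the propanoyl member the lower in electronic energy as in the zero-point-corrected energy.

How often such an estimate holds was counted on some computed cases of the class; for further cases it may hold less often.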